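Problem as set: take the step `O=[C:4](O)[C@@H:5](O)[C@H:2](O)[O:6]O>>O/[CH:2]=[CH:5]/O.O=[C:4](O)[O:6]O`, in which one molecule gives two. How high is the barrier above the reactant, and what is the reaction energy? Bond orders (Wiberg, IAO basis) and IAO charges are ours, at B3LYP-D3(BJ)/def2-SVP on the geometries of the RGD1 data set. The saddle point and the energies are that set's own: electronic energies at B3LYP-D3/TZVP in the gas phase, each side as the set optimised it, each molecule on its own. The set assigned the saddle point to this reaction with a trained classifier, and it reports no path followed from it at a DFT level.

Solution, reading the structures before anything else. In the reactant C4 is the acid carbon, bonded to C5. C5 bears a hydroxyl group and is bonded to C2. C2 bears a hydroxyl group and the hydroperoxy oxygen O6. In the products O6 sits on C4, and C2 and C5 make up the two-carbon diol with a double bond between them. So C4-O6 forms, C5-C4 breaks, C2-O6 breaks, and C2-C5 rises to a double bond. The reacting atoms C4, C5, C2 and O6 close a ring of four atoms at the transition state.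

What would one say with no numbers at hand? The forecaster reasoned that a four-membered ring forces the changing bonds to bend away from their natural directions, so the barrier should be large. It thought that the hydroxyl groups on the two-carbon fragment and an electrophilic acid carbon would ease things and should keep the barrier from being extreme. For the geometry, the forecaster pictured the new bond to O6 as only partly made, and it expected the old carbon-carbon bond to be stretched to slightly beyond that length.

Now the heights. The calculation gives a barrier above the reactant that comes to 51.1 kcal/mol. On that height: the blind forecast of 52.0 kcal/mol for the barrier was 0.9 kcal/mol too high, which counts as a hit. Across the whole step there is a reaction energy that comes to 23.8 kcal/mol, and the back reaction has a reverse barrier above the separate products that comes to 27.3 kcal/mol.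

Next, the ring itself. The optimised saddle point has C4-O6 at 1.56 Å and C5-C4 at 1.71 Å and C2-O6 at 2.30 Å at the transition state. For the forming bond, the forecast of 2.00 Å for C4-O6 was 0.44 Å too long. The forecast of 2.12 Å for C5-C4 was 0.41 Å too long. How far has each bond come in bond order? C4-O6 stands at 69% of its change in bond order, C5-C4 stands at 28% of its change in bond order, and C2-O6 stands at 87% of its change in bond order. Note to self on the two breaking bonds: the bond order of C5-C4 at the transition state, 0.66, is larger than that of C2-O6, 0.12.

The answer: a barrier of 51.1 kcal/mol above the reactant at B3LYP-D3/TZVP; a reaction energy of 23.8 kcal/mol at B3LYP-D3/TZVP.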